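The forecaster could see the drawn structures, the bonds that change, the level and the medium. It could see no number of the calculation.

The reaction as drawn is `c1c(-c2ncnc3c2nc[nH]3)ccc([C@H](c2ccc(cc2)Cl)[N:5](C(C)C)CCC[CH2:2][Br:4])c1>>CC(C)[N+:5]1([C@@H](c2ccc(Cl)cc2)c2ccc(-c3c4nc[nH]c4ncn3)cc2)[CH2:2]CCC1.[Br-:4]`.

As drawn, the step is a displacement of bromide by an amine of the same chain, which closes a ring.

What do the structures show? N5 carries an isopropyl group, a diarylmethyl group and a carbon chain whose terminal carbon C2 bears Br4. N5-C2 forms and C2-Br4 breaks. The product holds a five-membered ring with a positively charged nitrogen, and bromide stands apart as an anion.

How high should the barrier be? The forecaster reasoned that two neutral groups become a cation and an anion, and that only the attraction between these ions would help. The forecaster argued that the short tether would bend the approach of N5 to C2 away from a line at some cost. The isopropyl and diarylmethyl groups on N5 should add a further cost as that centre becomes quaternary. Against this, the amine should be a fairly good donor and bromide a good leaving group. The forecaster judged these effects against one another to reach a single figure for the barrier.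

What should the two changing bonds look like at the saddle point? The forecaster reasoned that charge separation would stretch C2-Br4 markedly. The forecaster expected the bent approach and the groups on N5 to keep N5-C2 clearly longer than in the product.

How high is the barrier in the calculation?

The origin of the structures and energies is a neural network potential named OrbMol v2.

The zero is the minimum on the reactant side, with gas-phase electronic energy, unless said otherwise.

For this ring closure the calculation gives a 29.9 kcal/mol barrier. The blind forecast of 24.0 kcal/mol for the barrier proved 5.9 kcal/mol too low. The path started from a single initial conformer.

What is the energy balance of the step? The two sides differ by a 10.4 kcal/mol reaction energy, between the path's two minima, where the products lie together as an ion pair.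

How far have the two bonds changed at the saddle point? GFN2-xTB gave the Wiberg bond orders. The computed geometry there has a bond order of 0.33 for N5-C2 in the transition structure and a bond order of 0.55 for C2-Br4.

And the lengths? For the carbon-bromine bond, the optimised structures give a C2-Br4 distance of 1.95 Å at the start of the path and a C2-Br4 distance of 2.50 Å at the saddle. The forecast of 2.50 Å for C2-Br4 was right to the printed digit.

The nitrogen-carbon bond remains. Here the optimised structures give an N5-C2 distance of 1.53 Å at the end of the path and an N5-C2 distance of 2.05 Å in the transition structure. The guess of 2.05 Å for N5-C2 was right to the printed digit. The potential imitates ωB97M-V/def2-TZVPD. The reaction energy is uphill only because nothing solvates the ions in the gas phase: in a polar solvent such a ring closure runs downhill, to the ammonium salt.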